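What has to break and what has to be made in `O=[S@:7]1[CH2:1][C:5](c2ccco2)=[CH:6][CH2:8][O:4]1>>O=[S:7]=[O:4].c1coc([C:5](=[CH2:1])[CH:6]=[CH2:8])c1`, between which labelled atoms?

As drawn, from left to right, this step is a retro-hetero-Diels-Alder loss of sulfur dioxide from a sultine to a diene.

Two bonds have to break, C1-S7 and C8-O4, and no pair of atoms that is unbonded in the sultine becomes bonded. On the left stands the sultine, a six-membered ring running S7, C1, C5, C6, C8, O4 and back to S7. S7 carries an exocyclic oxygen through a double bond, and the drawing gives S7 a defined configuration. C1 and C8 are methylene carbons, C1 bonded to S7 and C8 bonded to O4. C5 and C6 share the one carbon-carbon double bond of the ring; C5 bears a furan ring, attached through the furan carbon next to its oxygen, and C6 bears one hydrogen. On the right stand two molecules. One is sulfur dioxide, in which S7 holds O4 and the former exocyclic oxygen, each by a double bond: O4-S7 rises to a double bond. The other is the diene, a four-carbon chain C1, C5, C6, C8 with C1 and C8 as its methylene ends and the furan ring on the inner carbon C5. C1-C5 rises to a double bond, C6-C8 rises to a double bond, and C5-C6 drops to a single bond.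

Each reaction energy is taken between the separate, relaxed molecules of the two sides; the energies are electronic, in the gas phase; the geometries come from B3LYP-D3(BJ)/def2-SVP and stay the same at both levels. This step's reaction energy reads 18.5 kcal/mol at B3LYP-D3(BJ)/def2-SVP and 12.1 kcal/mol at ωB97M-V/def2-TZVP: a shift of -6.4 kcal/mol. For this class (326 counted steps), the same change of level shifts the reaction energy by -5.8 kcal/mol in the median, by -6.9 kcal/mol to -4.1 kcal/mol in eight of ten; this step, one of those counted, lies inside that span. Given a further step of the class, take 5.8 kcal/mol off its reaction energy at B3LYP-D3(BJ)/def2-SVP to estimate the one at ωB97M-V/def2-TZVP, allowing 1.7 kcal/mol, as far as that span reaches from the median; that margin is on the change of level alone. Applied to this step, the rule turns 18.5 kcal/mol into 12.7 kcal/mol (less 5.8 kcal/mol), against 12.1 kcal/mol at ωB97M-V/def2-TZVP; 0.6 kcal/mol apart, inside the margin.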